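Start at the reacting atoms as drawn. In the hydrogen member, `C/[N:4]=[C:8](\C)[O:5][c:6]1ccccc1`, the ring carbon C6 carries O5, O5 is joined to C8, and C8 is joined to N4 by a double bond. C8 bears a methyl group and N4 bears a methyl group of its own. C6 carries nothing apart from O5 and its two neighbours in the ring. On the other side of the reaction stands `C[C:8](=[O:5])[N:4](C)[c:6]1ccccc1`, where the ring hangs on N4 and C8 has a double bond to O5.

Which bonds have to change to get there? The labelled step is `C/[N:4]=[C:8](\C)[O:5][c:6]1ccccc1>>C[N:4]([C:8](C)=[O:5])[c:6]1ccccc1`. The bond C6-N4 forms and the bond C6-O5 breaks. O5-C8 rises to a double bond, and C8-N4 drops to a single bond. The ring passes from oxygen to nitrogen across the chain that holds C8. All five members share these four changes, and in all five they belong to the same step.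

What differs from member to member? One position alone: the ring carbon para to C6. The group there touches none of the reacting atoms, and it stays in that place from reactant to product. In `C/N=C(\C)Oc1ccccc1` this carbon holds hydrogen. In `C/N=C(\C)Oc1ccc(OC)cc1` it holds a methoxy group, joined to the ring through the oxygen of that group. In `C/N=C(\C)Oc1ccc(-c2ccco2)cc1` it holds a 2-furyl group, a second ring that contains an oxygen atom and is joined through one of its carbons. In `C/N=C(\C)Oc1ccc(C=O)cc1` and `C/N=C(\C)Oc1ccc(C(=O)C(F)(F)F)cc1` a carbonyl carbon is bonded straight to the ring. The formyl group has hydrogen on that carbonyl carbon, and the trifluoroacetyl group has a trifluoromethyl group there. As drawn, then, the five fall into three sorts: two groups with a carbonyl on the ring, two with an atom bearing oxygen or a ring of its own, and the bare hydrogen.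

What should a group so placed do to the barrier? The forecaster pictured an attack of N4 on C6 that would load C6 with negative charge, but was mistaken about the site: such an attack puts the charge mainly on the ring carbons ortho and para to C6. It reasoned that the barrier would depend on how well the para group could stabilize that charge. The forecaster expected that the trifluoroacetyl group would drain the most charge from the ring and give the lowest barrier. Its carbonyl should be conjugated with the ring and further polarized by the trifluoromethyl group. The formyl group should come second as a less polarized conjugated carbonyl. The forecaster thought that the 2-furyl group would spread the charge through its conjugated ring and stand third. Hydrogen would then come fourth as the plain reference. The forecaster argued that the methoxy group would push electrons into the ring and give the highest barrier. The expected climb would run from strong acceptor through moderate acceptor and a neutral conjugating ring to nothing at all, and then to a donor.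

How high are the barriers in the calculation? A word on the energies comes before any number: unless something else is named, an energy here is an electronic energy at ωB97M-V/def2-TZVP on geometries from B3LYP-D3(BJ)/def2-SVP in the gas phase, and a barrier is counted from the reactant at its lowest located minimum.

The blind forecast that the barriers would rise in the order the trifluoroacetyl member, the formyl member, the 2-furyl member, the hydrogen member and the methoxy member holds as far as the calculation tells them apart: in rising order of the barrier in electronic energy above the reactant at its lowest located minimum at ωB97M-V/def2-TZVP//B3LYP-D3(BJ)/def2-SVP in the gas phase: the trifluoroacetyl member, 34.0 kcal/mol; the formyl member, 36.2 kcal/mol; the 2-furyl member, 40.3 kcal/mol, and the hydrogen member, 41.1 kcal/mol, about the same; the methoxy member, 44.2 kcal/mol.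

In the calculation the series spans a range of 10.2 kcal/mol between the lowest and the highest value of the barrier in electronic energy above the reactant at its lowest located minimum at ωB97M-V/def2-TZVP//B3LYP-D3(BJ)/def2-SVP in the gas phase in the series.

What else changes from member to member? The place to look is the saddle point itself. For the quantities taken there, by bond order is meant the Wiberg bond order in the IAO basis, by charge the IAO charge, at B3LYP-D3(BJ)/def2-SVP. As for its place on the path, the transition state is central in all five members.

How far apart do C6 and N4 stand at the transition state? In rising order of the length of C6-N4 at the transition state: the trifluoroacetyl member, 1.76 Å, and the formyl member, 1.77 Å, about the same; the 2-furyl member, 1.81 Å, and the hydrogen member, 1.83 Å, about the same; the methoxy member, 1.87 Å. Does this distance go along with the barrier? Among the five members, in every pair that differs in both, the lower barrier in electronic energy above the reactant at its lowest located minimum at ωB97M-V/def2-TZVP//B3LYP-D3(BJ)/def2-SVP in the gas phase goes with the shorter C6-N4 distance at the transition state; in one further pair the barrier differs though that distance does not.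

The other bond at C6 comes next. In rising order of the length of C6-O5 at the transition state: the trifluoroacetyl member, 1.61 Å, and the formyl member, 1.63 Å, about the same; the 2-furyl member, 1.69 Å, and the hydrogen member, 1.71 Å, about the same; the methoxy member, 1.75 Å. Does this second distance go along with the barrier? Among the five members, in every pair that differs in both, the lower barrier in electronic energy above the reactant at its lowest located minimum at ωB97M-V/def2-TZVP//B3LYP-D3(BJ)/def2-SVP in the gas phase goes with the shorter C6-O5 distance at the transition state; in one further pair the barrier differs though that distance does not.

Two members allow one further remark on these bonds. C6-N4 is further along than C6-O5 at the transition state of the trifluoroacetyl member, and C6-N4 is further along than C6-O5 at the transition state of the formyl member.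

What do the two heteroatoms carry at that point? For O5 the computed structures give -0.41 e on O5 at the transition state of the methoxy member, -0.40 e on O5 at the transition state of the hydrogen member and -0.39 e on O5 at the transition state of the 2-furyl member. The remaining two members have -0.37 e on O5 at the transition state of the formyl member and -0.36 e on O5 at the transition state of the trifluoroacetyl member. Turning to N4, the computed structures give -0.24 e on N4 at the transition state of the methoxy member, -0.23 e on N4 at the transition state of the hydrogen member and -0.22 e on N4 at the transition state of the 2-furyl member. The remaining two members have -0.20 e on N4 at the transition state of the formyl member and -0.19 e on N4 at the transition state of the trifluoroacetyl member.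

One quantity remains, and it looks past the saddle point to the finished products, such as `COc1ccc(N(C)C(C)=O)cc1` and `CC(=O)N(C)c1ccc(C(=O)C(F)(F)F)cc1`. In rising order of the reaction energy in electronic energy between the separate, relaxed molecules of the two sides at ωB97M-V/def2-TZVP//B3LYP-D3(BJ)/def2-SVP in the gas phase: the methoxy member, -21.0 kcal/mol, and the 2-furyl member, -20.2 kcal/mol, and the hydrogen member, -20.1 kcal/mol, about the same; the formyl member, -18.8 kcal/mol, and the trifluoroacetyl member, -18.6 kcal/mol, about the same. Does the reaction energy go along with the barrier here? Among the five members, in every pair that differs in both, the lower barrier in electronic energy above the reactant at its lowest located minimum at ωB97M-V/def2-TZVP//B3LYP-D3(BJ)/def2-SVP in the gas phase goes with the higher reaction energy between the separate, relaxed molecules of the two sides; in three further pairs the barrier differs though the reaction energy does not.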